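What becomes of this nitrile ylide and this ketone when they join?

Start with the groups at the reacting atoms, and read them from the step as drawn: `Fc1ccccc1[C:1]#[N+:8][CH2-:9].C1CC[C:4](=[O:5])C1>>Fc1ccccc1[C:1]1=[N:8][CH2:9][O:5][C:4]12CCCC2`. As drawn, from left to right, this step is a 1,3-dipolar cycloaddition of a nitrile ylide to a carbonyl group.

The ylide is a chain of three atoms. C1 is its carbon end, joined by a triple bond to N8, which carries a formal plus charge. N8 is bonded to C9, a methylene end with a formal minus charge. C1 also bears a benzene ring, and a fluorine atom stands on the ring carbon neighbouring the one attached to C1. C9 bears only its two hydrogens.

The partner is cyclopentanone, whose ring has five carbons. C4 is its carbonyl carbon, double-bonded to O5, and the two other neighbours of C4 are methylene groups of that ring.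

The product is one neutral molecule with no formal charges. Two bonds form: C1-C4 joins the two carbon atoms, and C9-O5 joins the methylene end of the ylide to the carbonyl oxygen. C4-O5 drops to a single bond. The triple bond between C1 and N8 is drawn as a double bond on the product side. No bond is gone altogether. The new ring has five members. Going round it, one meets C1, N8, C9, O5 and C4. C4 belongs to this ring and to the ring of the ketone, as a spiro centre, and its four neighbours are O5, C1 and the two methylene groups.

Each reaction energy is taken between the separate, relaxed molecules of the two sides; one set of geometries, optimised at B3LYP-D3(BJ)/def2-SVP, serves both levels; all energies are electronic energies in the gas phase. For this step the calculation gives a reaction energy of -52.1 kcal/mol at B3LYP-D3(BJ)/def2-SVP and of -56.9 kcal/mol at ωB97M-V/def2-TZVP: a shift of -4.8 kcal/mol. Among the 66 steps counted for this class, the median shift is -5.9 kcal/mol, with eight of ten between -6.5 kcal/mol and -4.6 kcal/mol; this step, one of those counted, lies inside that span. As to a further step of the class, the class's rule gives that step's reaction energy at ωB97M-V/def2-TZVP as the one at B3LYP-D3(BJ)/def2-SVP less 5.9 kcal/mol, usually to within 1.3 kcal/mol, as far as that span reaches from the median; the margin tells how well the one level can stand in for the other in this class, not how accurate either is. For this step the rule yields -52.1 kcal/mol less 5.9 kcal/mol, that is -58.0 kcal/mol, against -56.9 kcal/mol at ωB97M-V/def2-TZVP; the two values lie 1.1 kcal/mol apart, inside the margin; the rule aside, 4.8 kcal/mol separates the value at B3LYP-D3(BJ)/def2-SVP from the value at ωB97M-V/def2-TZVP.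

How often such an estimate holds was counted on some computed cases of the class; for further cases it may hold less often.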